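`[NH:1]=[CH2:7].CN(C)[NH:8][CH3:4]`

The bonds in play are C7-N8, C4-N1 and C4-N8, in this reaction: `[NH:1]=[CH2:7].CN(C)[NH:8][CH3:4]>>CN(C)[NH:8][CH2:7][NH:1][CH3:4]`. By its class are meant the steps of two public data sets, computed anew, that share its pattern of bonds formed, broken and changed in order between the same elements.

One partner, `[CH2:7]=[NH:1]`, is methanimine: a single carbon, C7, joined by a double bond to a nitrogen, N1. C7 carries two hydrogens and N1 carries one hydrogen, and neither atom carries anything else. The other partner, `[CH3:4][NH:8]N(C)C`, is trimethylhydrazine, two nitrogens joined by a single bond. N8 is the nitrogen that takes part: it bears one hydrogen, a methyl group whose carbon is C4, and the neighbouring nitrogen. That neighbouring nitrogen bears two methyl groups of its own and has no hydrogen. C4 carries three hydrogens, and N8 is its one link to the rest of the molecule. Neither partner has a ring as drawn, and neither has a formal charge.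

The methyl group on N8 is what changes hands. C4-N8 breaks and C4-N1 forms, which places that methyl carbon on the imine nitrogen. In the same step C7-N8 forms and C7-N1 drops to a single bond. At the saddle point the reacting atoms C7, N1, C4 and N8 form a ring of four atoms. The hydrogens on N1, N8, C7 and C4 all stay where they are drawn, and the nitrogen-nitrogen bond stays as well.

The product, `[CH3:4][NH:1][CH2:7][NH:8]N(C)C`, is a single open chain, and every atom of both partners is in it. C7 is now a methylene link between N1 and N8. N1 bears a hydrogen and the methyl group C4, and N8 bears a hydrogen and the nitrogen with its two methyl groups.

Barriers from the separated molecules, in electronic energy, in the gas phase, on geometries optimised at B3LYP-D3(BJ)/def2-SVP. From B3LYP/def2-SVP to B3LYP-D3(BJ)/def2-SVP this step's barrier goes from 72.9 kcal/mol to 67.7 kcal/mol: by -5.2 kcal/mol. For that change the class's median is -6.7 kcal/mol over 106 steps computed alike; eight of ten lie between -8.1 kcal/mol and -5.1 kcal/mol; this step lies inside that span. The barrier at B3LYP/def2-SVP with the class's median added came within 1.6 kcal/mol of the barrier at B3LYP-D3(BJ)/def2-SVP in eight of ten or more of these steps: allow for as much on a next step of the class. This step's own sum, 66.2 kcal/mol, misses its barrier at B3LYP-D3(BJ)/def2-SVP by 1.5 kcal/mol: within the allowance; without the median added the miss is 5.2 kcal/mol; this step is itself among the 106 steps counted.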